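`CC(C)[CH:1]=[C:5]=O.Fc1cc(F)cc([CH:7]=[O:3])c1`

The bonds to be made are C1-C7 and C5-O3, and the reaction that asks for them is drawn as `CC(C)[CH:1]=[C:5]=O.Fc1cc(F)cc([CH:7]=[O:3])c1>>CC(C)[C@H:1]1[C:5](=O)[O:3][C@H:7]1c1cc(F)cc(F)c1`. The step drawn here, read from left to right, is a [2+2] cycloaddition of a ketene with a carbonyl compound to a beta-lactone.

On the left stand two separate molecules. One is isopropylketene, `CC(C)[CH:1]=[C:5]=O`, a chain of three atoms joined by two double bonds: C1, then C5, then an oxygen that carries no label. C1 is the end carbon of that chain; it holds the isopropyl group and one hydrogen. C5 is the middle carbon. The other molecule is a benzaldehyde, `Fc1cc(F)cc([CH:7]=[O:3])c1`, with C7 as its carbonyl carbon and O3 as its carbonyl oxygen. C7 holds one hydrogen and the aromatic ring, and that ring has two fluorines, each meta to C7.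

On the right stands one molecule, `CC(C)[C@H:1]1[C:5](=O)[O:3][C@H:7]1c1cc(F)cc(F)c1`. Its lactone ring has four members: three carbons and one oxygen. C1-C7 forms between the end carbon of the ketene and the aldehyde carbon. C5-O3 forms between the middle carbon of the ketene and the aldehyde oxygen. C1-C5 drops to a single bond, and C7-O3 drops to a single bond. C1 and C7 each carry four different groups in the product, and the drawing gives both a set configuration. None of the three molecules carries a formal charge.

A reaction energy here is the product side's energy less the reactant side's, taken between the separate, relaxed molecules of the two sides; the geometries, the harmonic frequencies and the energies all come from one level, B3LYP-D3(BJ)/def2-SVP in the gas phase; in this class two molecules become one; each species counts as an ideal gas at 1 atm, 298.15 K. The electronic reaction energy of this step, -31.1 kcal/mol, becomes -13.0 kcal/mol in free energy: the correction amounts to +18.1 kcal/mol. The entropy term alone comes to +14.6 kcal/mol: the product is one molecule where two moved and turned freely, and that motion is now vibration; the remaining +3.5 kcal/mol of the correction comes from zero-point energy and thermal enthalpy. Whatever the class, over 22,021 computed steps in which two molecules become one, the largest with 28 non-hydrogen atoms, the corrections have their median at +18.1 kcal/mol; +16.1 kcal/mol to +19.7 kcal/mol holds four in five; a step of an unknown class can go by this: add 18.1 kcal/mol to its electronic reaction energy, give or take 2.0 kcal/mol. That count is mostly of cycloadditions, though, and a whole class of any kind can lie outside its margin, often at about 15 kcal/mol. Set apart as this class, 383 counted steps show a median correction of +18.2 kcal/mol, with +17.1 kcal/mol to +19.0 kcal/mol for four in five; this step's own correction lies inside that range. For a further step of the class: add 18.2 kcal/mol to its electronic reaction energy to obtain the one in free energy; margin 1.1 kcal/mol, as far as that range reaches from the median; both margins are on the correction between the two kinds of energy, neither on the level's own error. On this step the rule by the count of molecules gives -13.0 kcal/mol, which is the computed value to the tenth. By the class's median, -31.1 kcal/mol plus 18.2 kcal/mol, the estimate for this step is -12.9 kcal/mol: a gap of 0.1 kcal/mol to the computed -13.0 kcal/mol, inside the class's margin of 1.1 kcal/mol; of the two the rule by the count of molecules lands nearer.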